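How high is the barrier for this step? I turn to the drawing.

`[Pd+:3]<-1([CH2:4][CH2:6]c2cc3[nH]c(SC)nc3cc2C(Nc2cccc(C)n2)=O)<-[P:2](c2ccccc2[P:5]1(C)C)(C)C>>[PdH+:3]<-1<-2(<-[CH:6](=[CH2:4]1)c1cc3c(nc(SC)[nH]3)cc1C(=O)Nc1nc(C)ccc1)<-[P:2](c1ccccc1[P:5]2(C)C)(C)C`

OrbMol v2 (a neural network potential) supplied the energies and structures.

I start at the metal. Pd3 carries C4, a methylene carbon. C4 is bonded to C6, and C6 carries H6 and an aromatic ring. That ring is a benzene ring fused to a ring with two nitrogens. One of those nitrogens carries a hydrogen, and the carbon between them carries a methylthio group. On the benzene ring, the carbon beside the one bonded to C6 carries an amide. The amide nitrogen leads to a pyridine ring, and that ring has a methyl group beside its nitrogen. All of this hangs on the metal through C4. At the start Pd3 carries bis(dimethylphosphino)benzene.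

As drawn, the step is a beta-hydride elimination at cationic palladium.

By the drawing, Pd3-H6 forms, and C6-H6 breaks; C6 joins Pd3 as part of the bound alkene.

What holds H6 at the start? The drawing leaves it out, but at the start H6 and C6 are already held by Pd3, an agostic contact.

What stands across the metal from what? At the start C4 stands across Pd3 from P2, at the end the former H6 from P5, and no rearranged form was calculated.

How far has H6 travelled at the transition state? At the start C6-H6 is 1.22 Å, at the transition state 1.66 Å. Pd3-H6 goes from 1.60 Å in the transition structure to 1.58 Å at the end.

What do the carbons do along the way? Pd3-C6 passes from 2.31 Å at the start to 2.29 Å at the saddle. At the start Pd3-C4 is 2.04 Å, at the saddle point 2.15 Å, at the end 2.30 Å. C4-C6 reads 1.41 Å at the saddle point, against 1.49 Å at the start and 1.37 Å at the end.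

What do the phosphorus atoms do? Pd3-P2 runs from 2.34 Å through 2.28 Å at the saddle to 2.23 Å. Pd3-P5 reads 2.31 Å at the saddle point, against 2.25 Å at the start and 2.34 Å at the end. At the start the angle C4-Pd3-P5 is 97°, at the saddle point 97°, at the end 87°.

I have the shape at all three points. Now I want the energies, and I check where they come from.

OrbMol v2 aims to copy ωB97M-V/def2-TZVPD, and a small network taught at that level on similar steps corrected its electronic energies.

What charge does the system carry? The system is a singly charged cation, treated without a counterion.

Barriers count from the starting form, in gas-phase electronic energy.

The profile opens with a climb of 2.6 kcal/mol to the saddle point.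

A single starting conformer lies behind the barrier.

I read the other end of the profile. The end lies 1.6 kcal/mol below the start. I set both numbers against the method. In one direction, forward or back, the barrier is near the error of the method. Zero-point energy is not part of the electronic energies, and a hydrogen moves in this step.

I note the limit of my view.

Just this one step of the cycle was calculated.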